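`CC[CH2:6][C:3](=O)[N:2]1[CH2:7][CH2:1][CH:4]([n:5]2cc(-c3noc(-c4ccccc4)n3)nn2)[CH2:8][CH2:9]1`

Every bond stays in place on both sides of this step. The butanoyl group on N2 stays, and so do the triazole on C4, the oxadiazole and the phenyl ring at the far end. Start and end share one drawing.

`CC[CH2:6][C:3](=O)[N:2]1[CH2:7][CH2:1][CH:4]([n:5]2cc(-c3noc(-c4ccccc4)n3)nn2)[CH2:8][CH2:9]1`

I look for the atoms that move. I trace C9-C8-C4-C1-C7-N2, and N2 bonds back to C9. That is the whole ring, and the chain of aromatic rings simply rides along on C4.

What happens here is a piperidine ring leaving its chair.

I take every figure from a single source.

Both geometries and energies were computed with a neural network potential, OrbMol v2.

The forecaster began at the start of the step, where the triazole on C4, attached through N5, sat axial and pressed against the axial hydrogens on C7 and C9. That contact lifted the start above the equatorial chair, and with energies counted from there, both the barrier and the end energy were judged to fall a little below those of a plain ring. Next came N2, which carried the acyl group and was nearly flat as an amide nitrogen, giving the ring a flattened corner where torsions cost less to pass through eclipsing than around a saturated carbon. The amide still had to stay planar, and the carbonyl and the propyl chain on C3 kept some strain against C7 and C9, but that strain changed only modestly and was expected to add little. The flat triazole was thought able to rotate away from contacts as the ring distorted, and in the twist-boat C4 was pictured sitting sideways, which released the axial clash. The oxadiazole and phenyl groups were remote and counted as spectators. The forecaster then took the values for a simple ring and subtracted for the flat nitrogen and the strained start.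

Now the calculation. I fix the ends first. The ring sets out as a chair and ends as a twist-boat. The chair is the one in which N5 on C4 is axial. A chair with an axial group need not be the lower of the ring's two chairs.

I walk the path atom by atom. The angle sum at N2 goes from about 355° in the chair to 358° in the transition state and to about 360° in the twist-boat. Now the whole loop. The ring's puckering amplitude goes from 0.54 Å in the chair to 0.56 Å at the saddle and to 0.75 Å in the twist-boat. And the amide. The twist about C3-N2 (zero when flat) measures about 5° at the transition state.

The potential mimics ωB97M-V in def2-TZVPD.

Now the energies.

The zero is the starting minimum, in gas-phase electronic energy.

The chair climbs over a 9.5 kcal/mol barrier.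

The path was followed from a single initial conformer.

The step ends 2.7 kcal/mol above its start. From the top I read a barrier of 6.8 kcal/mol for the way back.

I hold the forecast against these figures. The guess for the barrier, 9.0 kcal/mol, ended up 0.5 kcal/mol too low. On the end minus the start the forecaster offered 4.0 kcal/mol, which is 1.3 kcal/mol too high.

I mark the limit of the path.

The step stops short of the inverted chair, which was left out.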